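`CC(=O)/[C:5](C)=[S+:2]/[O-:7].c1coc([C:8]#[CH:6])n1`

Five atoms make up the ring in which the bonds change: C5, S2 and O7 from one molecule, C6 and C8 from the other. The step as drawn is `CC(=O)/[C:5](C)=[S+:2]/[O-:7].c1coc([C:8]#[CH:6])n1>>CC(=O)[C@@:5]1(C)[S:2][O:7][CH:6]=[C:8]1c1ncco1`. As drawn, from left to right, this step is a 1,3-dipolar cycloaddition of a sulfine (a thiocarbonyl oxide) to an alkyne. This sulfine has two forms, and this step starts from the one with the larger group on carbon across from the oxygen; its barrier and reaction energy count from that form alone. To keep the two molecules apart by name, partner A is `CC(=O)/[C:5](C)=[S+:2]/[O-:7]`, which bears S2, C5 and O7, and partner B is `[CH:6]#[C:8]c1ncco1`, which bears C6 and C8.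

What can be trusted from the drawing alone? Two bonds form, C5-C8 and O7-C6, and they close the ring. C5-S2 drops to a single bond. C8-C6 is triple in partner B and double in the product. C5 carries a methyl group and an acetyl group, C8 carries the oxazole ring, and C6 carries a hydrogen. The drawing leaves open how long the new contacts are at the saddle point, how far each bond has come, which partner gives electrons and how high the climb is. Each of these needs a number.

Is there a real saddle point, and what are its contacts? The optimised structure has a single imaginary frequency of 483i cm-1, with 2.44 Å for C5-C8 and 1.91 Å for O7-C6 at the transition state. The product end of the path has a C5-C8 distance of 1.52 Å at the product end of the path and an O7-C6 distance of 1.34 Å.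

Distances alone are weak evidence, so bond orders come next. The bond orders are of Wiberg's kind, in the IAO basis and the charges are IAO charges, at B3LYP-D3(BJ)/def2-SVP. The saddle point carries a bond order of 0.24 for C5-C8 at the transition state and a bond order of 0.43 for O7-C6. In the same structure, the bonds already present in the partners show a bond order of 1.32 for C5-S2, a bond order of 2.38 for C8-C6 and a bond order of 1.10 for S2-O7.

How far has each new bond come? C5-C8 has made 24% of its change in bond order, and O7-C6 has made 38% of its change in bond order. On average the two forming bonds stand at 31% of their change in bond order. Where does this place the structure between the two ends? The saddle point is early, and along the path the bonds change in one stage.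

Which partner gives electrons? Among the frontier orbitals, the gap from the HOMO of partner A to the LUMO of partner B at B3LYP-D3(BJ)/def2-SVP, 5.9 eV, is larger than the gap from the HOMO of partner B to the LUMO of partner A at B3LYP-D3(BJ)/def2-SVP, 3.6 eV. The charges at the saddle point come out as a net charge of 0.01 e on partner A at the transition state and a net charge of -0.01 e on partner B at the transition state.

Now the energy, with its terms stated plainly. Unless something else is named, barriers are counted from the complex of the two partners and given in electronic energy, in the gas phase, at ωB97M-V/def2-TZVP//B3LYP-D3(BJ)/def2-SVP. The calculation gives a barrier of 30.5 kcal/mol above the complex of the two partners, in electronic energy at ωB97M-V/def2-TZVP//B3LYP-D3(BJ)/def2-SVP in the gas phase.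

What does it cost to bend each partner into shape? The electronic distortion energy of partner A at B3LYP-D3(BJ)/def2-SVP in the gas phase, 15.3 kcal/mol, is larger than that of partner B, 10.0 kcal/mol. The 15.3 kcal/mol of electronic energy to distort partner A, the 10.0 kcal/mol of electronic energy to distort partner B and the electronic interaction energy of -14.6 kcal/mol between them add up to the barrier of 10.7 kcal/mol in electronic energy above the separated molecules at B3LYP-D3(BJ)/def2-SVP in the gas phase.

Where does the step end? The path closes with a reaction energy that comes to -46.8 kcal/mol between the minima at the two ends of the path, in electronic energy at ωB97M-V/def2-TZVP//B3LYP-D3(BJ)/def2-SVP in the gas phase.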